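`c1c[n:6][c:2]([N:1]=[N+:9]=[N-:8])cn1>>c1c[n:6]2[n:8][n:9][n:1][c:2]2cn1`

`FC(F)(F)Oc1c[n:6][c:2]([N:1]=[N+:9]=[N-:8])cn1>>FC(F)(F)Oc1c[n:6]2[n:8][n:9][n:1][c:2]2cn1`

As drawn, from left to right, either reaction is an azide-tetrazole ring closure.

The hydrogen member and the trifluoromethoxy member share the same working end: a pyrazine ring, six atoms with two nitrogens opposite each other, carrying an azide group. The azide hangs from ring carbon C2 through N1, and its chain runs N1, N9, N8, with N8 at the free end. N6 is the ring nitrogen directly bonded to C2. In both reactions one bond forms, N6-N8, which ties the free end of the azide to that ring nitrogen, and no bond breaks as drawn. Each product has a new ring of five atoms, four nitrogens and one carbon: a tetrazole, fused to the pyrazine ring. The two rings share C2 and N6. The one change between the members lies on the ring carbon opposite C2. In the hydrogen member that carbon carries a hydrogen; in the trifluoromethoxy member it carries the trifluoromethoxy group, attached through its oxygen. That carbon is no reacting atom and stands next to none: it lies two bonds from N6 and three from C2. The group stays on that carbon in the product of the trifluoromethoxy member.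

The two barriers have one kind of zero: the reactant at its lowest located minimum; no structure is optimised anew for the other kind of energy: geometries and harmonic frequencies are those of B3LYP-D3(BJ)/def2-SVP; every barrier below is computed at B3LYP-D3(BJ)/def2-SVP in the gas phase; which barrier is the lower is said only for gaps over 1.0 kcal/mol; for the free energies every molecule counts as an ideal gas at 1 atm and 298.15 K. In electronic energy the calculation gives 21.6 kcal/mol for the hydrogen member and 23.8 kcal/mol for the trifluoromethoxy member; the hydrogen member's is the lower by 2.2 kcal/mol. The hydrogen member comes to a barrier of 21.9 kcal/mol in free energy, the trifluoromethoxy member to one of 24.0 kcal/mol; the hydrogen member's is the lower by 2.1 kcal/mol. The barriers move by +0.3 kcal/mol for the hydrogen member and by +0.2 kcal/mol for the trifluoromethoxy member between electronic energy and free energy; with its sign, as the trifluoromethoxy member's barrier less the hydrogen member's, the gap reads +2.2 kcal/mol and then +2.1 kcal/mol: a move of 0.1 kcal/mol. For the 424 pairs counted in this class, which 368 reactions make up, barriers move by 0.3 kcal/mol in the median, gaps by 0.1 kcal/mol, each taken without its sign; in eight of ten pairs the gap moves by 0.3 kcal/mol at most; of the 82 pairs whose gap is called in electronic energy, the order is kept in free energy by 79, turned round by none and too close to call for 3; the count holds this pair too. If a further pair of this class is in question, the gap in electronic energy stands for the gap in free energy, give or take 0.3 kcal/mol in eight cases of ten; against a gap's 0.1 kcal/mol, a barrier's own median move is 0.3 kcal/mol: twice as much or more; how true the harmonic treatment is lies outside these numbers. This pair's own move of the gap, 0.1 kcal/mol, lies within the 0.3 kcal/mol of eight in ten; and the order stands: the lower barrier is the hydrogen member's in electronic energy and in free energy.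

How often such an estimate holds was counted on some computed cases of the class; for further cases it may hold less often.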